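`[RhH:5]<-1(<-[CH2:4]=[CH:3]1COn1c(nc2c1cc(cc2)C)C=C)(<-[P](C(C)(C)C)(C(C)(C)C)C(C)(C)C)(<-[C-]#[O+])<-[C-:1]#[O+]`

The benzimidazole end stays as it is on both sides, with its methyl group, its vinyl group and the oxygen and methylene link that ties it to C3. Here is the step. `[RhH:5]<-1(<-[CH2:4]=[CH:3]1COn1c(nc2c1cc(cc2)C)C=C)(<-[P](C(C)(C)C)(C(C)(C)C)C(C)(C)C)(<-[C-]#[O+])<-[C-:1]#[O+]>>[Rh:5](<-[C-:1]#[O+])(<-[C-]#[O+])([C@@H:3]([CH3:4])COn1c2cc(ccc2nc1C=C)C)<-[P](C(C)(C)C)(C(C)(C)C)C(C)(C)C` What happens here is an insertion of an alkene into a rhodium-hydrogen bond that gives the branched alkyl. Now I ask where my numbers come from. The source of geometries and energies is OrbMol v2 (a neural network potential). I read the metal first. In the starting complex Rh5 holds tri-tert-butylphosphine and two carbon monoxide ligands. C3 and C4 form the alkene held side-on, and H5 sits on Rh5 as a hydride. Then I follow the atoms. In the drawing C4-H5 forms while Rh5-H5 and Rh5-C4 break. At the end C3 carries Rh5, and C4 has become a methyl group. I note one thing about the metal. One arrangement of the ligands was computed. The drawing leaves questions. How does the alkene sit against the hydride? The alkene starts turned across the bond from Rh5 to H5 and must line up on the way. How far has H5 travelled at the top? In the first minimum Rh5-H5 is 1.54 Å, at the transition state 1.60 Å. C4-H5 is 1.58 Å at the transition state and 1.09 Å in the second minimum. Does C4 keep its hold on the metal there? Rh5-C4 stands at 2.24 Å at the saddle point. And C3? Rh5-C3 is 2.12 Å at the saddle. What happens to the alkene bond along the way? In the first minimum C3-C4 is 1.39 Å, at the transition state 1.43 Å, in the second minimum 1.53 Å. What shape do Rh5, C3, C4 and H5 make at the top? The angle C3-Rh5-H5 measures 74° in the transition structure. The angle Rh5-H5-C4 measures 90° in the transition structure. I check the carbonyl at C1. Rh5-C1 runs from 1.93 Å in the first minimum to 1.96 Å in the transition state. Now the energies. OrbMol v2 was fitted to ωB97M-V/def2-TZVPD, and a small network taught at that level on similar steps corrected the electronic energies. I fix the reference. Gas-phase electronic energy is meant, counted from the starting form. From there I read a barrier that comes to 15.2 kcal/mol. The barrier rests on a single starting conformer. How far down does the step end? The end lies 4.5 kcal/mol below the start. The same profile gives 19.7 kcal/mol for the reverse step. I note the bookkeeping. Electronic energies include no zero-point energy, and a hydrogen moves in this step. I close the frame. The other steps of the cycle were not computed.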